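`Clc1ccc([C:3]#[N+:8][S-:5])cc1.CS[C:4]#[C:6]C>>CS[c:4]1[c:3](-c2ccc(Cl)cc2)[n:8][s:5][c:6]1C`

`Fc1ccccc1[C:3]#[N+:8][S-:5].CS[C:4]#[C:6]C>>CS[c:4]1[c:3](-c2ccccc2F)[n:8][s:5][c:6]1C`

Taken from left to right as drawn, each of the two reactions is a 1,3-dipolar cycloaddition of a nitrile sulfide to an alkyne.

One change separates the two: C3 carries a 4-chlorophenyl group in the 4-chlorophenyl member and a 2-fluorophenyl group in the 2-fluorophenyl member. Left-hand side, in both: two molecules. One is the nitrile sulfide, a chain of C3, N8 and S5 with the aryl group on C3, a triple bond C3-N8, a formal plus on N8 and a formal minus on S5. The other is the alkyne, C4 triple-bonded to C6, with a methylsulfanyl group on C4 and a methyl group on C6. Right-hand side: one neutral molecule, a five-membered ring of C3, N8, S5, C6 and C4. New on the right are two bonds: C3-C4 forms and S5-C6 forms, and these close the ring. No drawn bond breaks. C3-N8 and C4-C6, triple on the left, are ring bonds on the right; in a Kekulé drawing each is a double bond. Note to self on where the group sits: on both sides it hangs directly on C3, an atom whose bonds change. The halogens stand further off, on the benzene ring: chlorine on the ring carbon opposite the one bonded to C3, fluorine on the ring carbon next to that one. Neither halogen is bonded to a labelled atom.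

Reaction energies are ranked with their signs, the more negative being the lower, and not ranked at 1.0 kcal/mol or less apart; one definition serves both members: right-hand side less left-hand side, taken between the separate, relaxed molecules of the two sides; neither kind of energy has structures of its own: structures and harmonic frequencies are those of B3LYP-D3(BJ)/def2-SVP; neither the level nor the medium changes: each number is a reaction energy at B3LYP-D3(BJ)/def2-SVP in the gas phase; each free energy is that of ideal gases at 1 atm and 298.15 K; where two molecules become one, the free motion of two is traded for vibration in one, and the entropy so lost puts the reaction energy in free energy above the electronic one.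

For the reaction energy in electronic energy the calculation returns -78.6 kcal/mol for the 4-chlorophenyl member and -77.7 kcal/mol for the 2-fluorophenyl member: a difference of 0.9 kcal/mol, too close to call.

In free energy, -60.3 kcal/mol is computed as the reaction energy of the 4-chlorophenyl member, -58.7 kcal/mol as that of the 2-fluorophenyl member; the 4-chlorophenyl member's reaction energy is the lower of the two, by 1.6 kcal/mol.

On paper, the 2-fluorophenyl member's reaction forwards and the 4-chlorophenyl member's backwards add up to an exchange, whose energy is the 2-fluorophenyl member's reaction energy less the 4-chlorophenyl member's.

From electronic energy to free energy, +18.3 kcal/mol is the shift of the 4-chlorophenyl member's reaction energy and +19.0 kcal/mol that of the 2-fluorophenyl member's; the difference reads +0.9 kcal/mol in electronic energy and +1.6 kcal/mol in free energy and so changes by 0.7 kcal/mol.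

For this class the count runs over 363 pairs, which draw on 281 reactions: the median sizes are 16.9 kcal/mol for the shift of a reaction energy and 0.3 kcal/mol for the change of a difference; in eight pairs out of ten the change stays at 0.8 kcal/mol or less; ranking is possible in electronic energy for 186 pairs: in free energy the ranking comes out the same in 170, opposite in none, too close to call in 16; this pair is one of the pairs counted for the class.

Given a further pair from this class, no correction is applied: the difference in electronic energy is taken over in free energy, and eight times out of ten that misses by 0.8 kcal/mol or less; in 170 of the 186 ranked pairs the lower member stays the same; for a single reaction energy the median shift is 16.9 kcal/mol: at least twice a difference's 0.3 kcal/mol; the accuracy of the harmonic treatment is not what these counts test.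

In this pair the difference changes by 0.7 kcal/mol, within the rule's 0.8 kcal/mol; in electronic energy no lower member can be named, while in free energy the 4-chlorophenyl member lies lower.

How often such an estimate holds was counted on some computed cases of the class; for further cases it may hold less often.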